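Groups next to the metal first, here in the whole step: `[Rh+:3]<-1<-2<-3<-4(<-[c]5([c-]4([c]1([c]2([c]53C)C)C)C)C)([N:2](OC)C(c1[cH:4]c(no1)-c1cccc(c1)OCc1ccccc1)=O)[O:5]C(C)=[O:6]>>[Rh+:3]1<-2<-3<-4<-5([c:4]6c(noc6C(=O)[N:2]1OC)-c1cc(OCc6ccccc6)ccc1)(<-[c]1(C)[c]2([c]3(C)[c]4([c-]15C)C)C)<-[O:5]=C(C)[OH:6]`. In the starting complex Rh3 holds pentamethylcyclopentadienyl and acetate, and N2 of the methoxy amide completes the set. At the start C4 touches Rh3, although the drawing gives no bond. C4 sits in the isoxazole ring and carries H4, and the amide carbonyl ties that ring to N2. Further out, the isoxazole also carries a phenyl ring with a benzyloxy group. Behind both energies and geometries stands OrbMol v2 (a neural network potential). The whole is neutral, as the charges drawn on the metal and on its ring cancel. What happens here is a carbon-hydrogen cleavage at rhodium in which a bound carboxylate takes the hydrogen. In the drawing Rh3-C4 and H4-O6 form while C4-H4 breaks. Just this step of the cycle was calculated. In the end form, acetic acid stays on Rh3 through O5, and C4 and N2 complete a metallacycle with Rh3, fused to the isoxazole ring.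

The forecaster saw the drawing, the type of step and a note on the start, and no number. It reasoned that the start was a pre-organised side-on complex, that the costly slipping of the acetate off its chelate had already been paid, and that only a short proton shuttle from C4 to O6 remained, which pointed to a modest barrier. It judged the electron-rich ring a slight handicap, as a less electrophilic metal disfavoured the step, but it counted the nucleophilic isoxazole carbon, its acidified hydrogen and the amide tether in favour. For the product it weighed a strong metal to carbon bond and a strong oxygen to hydrogen bond, with acetic acid still held through O5, against the lost anionic acetate donor and the strain of a metallacycle fused to the isoxazole, and it settled on a slightly downhill step. At the transition state it pictured the bond from Rh3 to C4 as already near its final length, only modestly stretched, and the proton roughly midway but still nearer carbon.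

OrbMol v2 imitates ωB97M-V/def2-TZVPD, and a small network taught at that level on similar steps corrected the electronic energies. The energies come first. Counting starts at the starting minimum, with gas-phase electronic energy. The path crosses a saddle point 18.0 kcal/mol above the start. The barrier rests on one starting conformer. The barrier is counted from the form with a free carboxylate arm, not from the chelate. Zero-point energy is left out of the electronic energies, and a hydrogen moves in this step. On the barrier the forecaster offered 10.5 kcal/mol, which is 7.5 kcal/mol too low. The end lies 6.3 kcal/mol above the start. The saddle point then leaves 11.7 kcal/mol for the reverse step. The forecast of -3.0 kcal/mol for end minus start turned out 9.3 kcal/mol too low.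

Now the geometry, following the hydrogen from carbon to oxygen. Rh3-C4 moves from 2.47 Å through 2.17 Å at the transition state to 2.04 Å. For Rh3-C4 at the saddle point the guess, 2.17 Å, equals what was computed. C4-H4 is 1.08 Å in the reactant form and 1.34 Å in the transition structure. On C4-H4 at the saddle the forecaster gave 1.33 Å, which is 0.01 Å too short. H4-O6 goes from 1.28 Å in the transition structure to 0.99 Å in the product form. The guess that the proton would still be nearer carbon at the saddle did not hold, as it lies slightly nearer oxygen. At the transition state the angle C4-H4-O6 comes to 173°. Rh3-O5 moves from 2.08 Å through 2.12 Å at the saddle to 2.19 Å, and Rh3-N2 passes from 2.06 Å in the reactant form to 2.07 Å in the transition structure and to 2.07 Å in the product form. At the saddle point the angle O5-Rh3-C4 comes to 96°, and the angle N2-Rh3-C4 passes from 78° at the saddle point to 77° in the product form.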